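The bonds to break in `C[Si](C)(C)O[C:9]1=[CH:2][C@@H:6](C)[S:1](=O)(=O)[CH2:4]1>>C[Si](C)(C)O[C:9](/[CH:2]=[CH:6]/C)=[CH2:4].O=[S:1]=O` are C6-S1 and C4-S1. S1 is a member of a five-membered ring with C9, C2, C6 and C4, and it carries two oxygens. Both bonds end at S1, and the sulfur leaves with its two oxygens as `O=S=O`. What stays behind is the open chain `[CH2:4]=[C:9](/[CH:2]=[CH:6]/C)O[Si](C)(C)C`. In that chain C2-C9 drops to a single bond, C6-C2 rises to a double bond and C9-C4 rises to a double bond. C6 keeps its methyl group and C9 keeps its trimethylsilyloxy group. The step drawn here, read from left to right, is a cheletropic loss of sulfur dioxide from a 3-sulfolene to a diene.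

Anyone planning to use this step wants to ask two things. How high is the barrier to losing the sulfur dioxide? And how far does that number differ from level to level? A barrier quoted to me is always a barrier at some level, and here I can set four of them side by side for one saddle point. The saddle point and the minima on both sides were optimised at B3LYP-D3(BJ)/def2-SVP in gas phase. Every other level here is a single point on those geometries.

For the energies that come next, unless the sentence names something else, read every energy as electronic energy at B3LYP-D3(BJ)/def2-SVP in the gas phase and every barrier as measured from the reactant at its lowest located minimum. Starting at the geometry's own level, the calculation gives a barrier of 15.1 kcal/mol in electronic energy above the reactant at its lowest located minimum at B3LYP-D3(BJ)/def2-SVP in the gas phase. The first single point comes to a barrier of 23.9 kcal/mol in electronic energy above the reactant at its lowest located minimum at M06-2X/6-311+G(d,p)//B3LYP-D3(BJ)/def2-SVP in the gas phase. Keeping that basis set and changing the functional, the second single point stands at a barrier of 24.1 kcal/mol in electronic energy above the reactant at its lowest located minimum at ωB97X-D/6-311+G(d,p)//B3LYP-D3(BJ)/def2-SVP in the gas phase. The third, with another functional and another basis set, arrives at a barrier of 29.4 kcal/mol in electronic energy above the reactant at its lowest located minimum at ωB97M-V/def2-TZVP//B3LYP-D3(BJ)/def2-SVP in the gas phase.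

Now the far end of the step, with the diene and the sulfur dioxide apart from each other. The geometry's own level has a reaction energy that comes to 8.6 kcal/mol in electronic energy between the separate, relaxed molecules of the two sides at B3LYP-D3(BJ)/def2-SVP in the gas phase. The first single point has a reaction energy that comes to 13.5 kcal/mol in electronic energy between the separate, relaxed molecules of the two sides at M06-2X/6-311+G(d,p)//B3LYP-D3(BJ)/def2-SVP in the gas phase. The second shows a reaction energy that comes to 12.1 kcal/mol in electronic energy between the separate, relaxed molecules of the two sides at ωB97X-D/6-311+G(d,p)//B3LYP-D3(BJ)/def2-SVP in the gas phase. The third carries a reaction energy that comes to 16.6 kcal/mol in electronic energy between the separate, relaxed molecules of the two sides at ωB97M-V/def2-TZVP//B3LYP-D3(BJ)/def2-SVP in the gas phase.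

How far does each barrier stand from the one at the geometry's own level? Taking the levels in the same order, from B3LYP-D3(BJ)/def2-SVP to M06-2X/6-311+G(d,p)//B3LYP-D3(BJ)/def2-SVP the barrier, counted from the reactant at its lowest located minimum, rises by 8.8 kcal/mol; both barriers are in electronic energy in the gas phase. For the second single point, from B3LYP-D3(BJ)/def2-SVP to ωB97X-D/6-311+G(d,p)//B3LYP-D3(BJ)/def2-SVP the barrier, counted from the reactant at its lowest located minimum, rises by 9.0 kcal/mol; both barriers are in electronic energy in the gas phase. And for the third, from B3LYP-D3(BJ)/def2-SVP to ωB97M-V/def2-TZVP//B3LYP-D3(BJ)/def2-SVP the barrier, counted from the reactant at its lowest located minimum, rises by 14.3 kcal/mol; both barriers are in electronic energy in the gas phase.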